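The labels of `C[C:7](O)=[O:9].[H]/N=[CH:5]\C>>[H]/N=[C:5](\C)[C:7](C)(O)[OH:9]` name the bonds that have to be made and broken: C7-C5 and O9-H5 form, and C5-H5 breaks. Steps of two public data sets, computed anew, with the same pattern of forming, breaking and order-changing bonds between the same elements make up its class. The partner that carries C7 and O9 is acetic acid. C7 is its carboxyl carbon: it bears a methyl group and a hydroxyl group, and a double bond joins it to O9. The other partner is ethanimine, an imine whose nitrogen carries one hydrogen. C5 is its imine carbon: it bears a methyl group and H5, and a double bond joins it to that nitrogen. Both molecules are neutral as drawn, and both stay whole apart from the one atom that changes its partner. That atom is H5, which starts on carbon and ends on oxygen: C5-H5 breaks, and O9-H5 is the new bond that receives it. C7-O9 drops to a single bond. The carbon-nitrogen double bond is drawn on both sides of the reaction, and the hydroxyl group on C7 and the two methyl groups are likewise drawn unchanged. The product is a single molecule, in which the new C7-C5 bond links the two carbons of the former partners. C7 now bears two hydroxyl groups, a methyl group and C5, while C5 bears C7 in the place of H5 and remains an imine carbon. At the saddle point the reacting atoms C7, O9, H5 and C5 form a ring of four atoms. The geometries come from B3LYP-D3(BJ)/def2-SVP; the barriers, electronic energies in the gas phase, count from the separated molecules. -4.9 kcal/mol: by so much this step's barrier moves from B3LYP/def2-SVP, 78.8 kcal/mol, to B3LYP-D3(BJ)/def2-SVP, 73.9 kcal/mol. Over 89 steps of the class, computed alike, that change has a median of -4.8 kcal/mol; its middle eight tenths run from -6.6 kcal/mol to -3.8 kcal/mol: this step lies inside that span. Add the class's median to a barrier at B3LYP/def2-SVP: in eight of ten or more of these steps the sum lay within 1.8 kcal/mol of the barrier at B3LYP-D3(BJ)/def2-SVP; on a next step of the class allow for as much. On this step itself 78.8 kcal/mol with the median added gives 74.0 kcal/mol, 0.1 kcal/mol from the 73.9 kcal/mol at B3LYP-D3(BJ)/def2-SVP: within that allowance; without the median added the miss is 4.9 kcal/mol; this step is one of the 89 steps counted.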